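The question is how high the barrier of this step lies, how long the two forming bonds are at the transition state, and what that transition state looks like.

A forecaster could see the structures, the bonds that change, the level and the medium, and could see no number from the calculation. The reaction as drawn is `COC(=O)[N:6]=[N+:9]=[N-:4].CC(=O)OC[C:3]#[C:7]C>>COC(=O)[n:6]1[n:9][n:4][c:7](C)[c:3]1COC(C)=O`. The step drawn here, read from left to right, is a 1,3-dipolar cycloaddition of an azide to an alkyne. Partner A is `COC(=O)[N:6]=[N+:9]=[N-:4]`, which bears N4, N6 and N9, and partner B is `C[C:7]#[C:3]COC(C)=O`, which bears C3 and C7. N6 and N4 stand at the two ends of the azide chain, with N9 between them, and C3 and C7 are the two carbons of the triple bond. N6 carries the ester group, C7 carries a methyl group and C3 carries the acetoxymethyl group. Two bonds form, N6-C3 and N4-C7, and they close a ring in the product.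

The forecaster reasoned that the ester group drew electron density from the azide and lowered its frontier orbitals. It reasoned that the azide was therefore somewhat more reactive than a plain alkyl azide. The forecaster judged the methyl and acetoxymethyl groups to be modest donors that did not conjugate with the triple bond, though it was probably mistaken to count acetoxymethyl as a donor, as that group is mildly electron-withdrawing by induction. The alkyne was thought to be an ordinary unactivated partner. From that pairing the forecaster expected a barrier a bit below that of the simplest cases. The forecaster mistook N6 for the less nucleophilic end of the azide, though the substituted nitrogen is the more nucleophilic end, and reasoned from that premise that N4-C7 should be the shorter forming bond at the transition state. Both forming bonds should still be long there, and the forecaster judged the transition state to be central.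

The optimised saddle point has N6-C3 measuring 2.20 Å at the transition state. The forecast of 2.32 Å for N6-C3 was 0.12 Å too long, which counts as a hit. The other new bond shows N4-C7 measuring 2.14 Å. The forecast of 2.17 Å for N4-C7 was 0.03 Å too long, which counts as a hit. For scale, the product has N6-C3 measuring 1.38 Å at the product end of the path and N4-C7 measuring 1.37 Å.

Bond orders come next, and the charges are IAO charges and the bond orders are of Wiberg's kind, in the IAO basis, at B3LYP-D3(BJ)/def2-SVP. The new bonds show N6-C3 with a bond order of 0.26 at the transition state and N4-C7 with a bond order of 0.32. In the azide chain and the triple bond, the same structure has N9-N4 with a bond order of 2.17 and C3-C7 with a bond order of 2.44. N6-C3 stands at 22% of its change in bond order, and N4-C7 stands at 25% of its change in bond order. On average the two forming bonds stand at 23% of their change in bond order. At the transition state, N4-C7 and N6-C3 are about equally far along, with a synchronicity of 0.95 at the transition state. The blind forecast that the transition state would be central does not hold: the transition state is early.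

The path has a single stage. On charge, partner A has taken up 0.06 e of charge at the transition state, and partner B has given up 0.06 e of charge at the transition state. Among the frontier orbitals of the separated partners, the gap from the HOMO of partner A to the LUMO of partner B at B3LYP-D3(BJ)/def2-SVP, 8.4 eV, is larger than the gap from the HOMO of partner B to the LUMO of partner A at B3LYP-D3(BJ)/def2-SVP, 5.6 eV.

Energy comes last. Unless the sentence names something else, read every energy as electronic energy at ωB97M-V/def2-TZVP on geometries from B3LYP-D3(BJ)/def2-SVP in the gas phase and every barrier as measured from the separated molecules. The step as a whole comes with a -67.4 kcal/mol reaction energy in electronic energy between the separate, relaxed molecules of the two sides at ωB97M-V/def2-TZVP//B3LYP-D3(BJ)/def2-SVP in the gas phase. Split into distortion and interaction, the 23.4 kcal/mol of electronic energy to distort partner A, the 11.4 kcal/mol of electronic energy to distort partner B and the electronic interaction energy of -21.2 kcal/mol between them add up to the barrier of 13.6 kcal/mol in electronic energy above the separated molecules at B3LYP-D3(BJ)/def2-SVP in the gas phase. The barrier in electronic energy above the separated molecules in the gas phase, always with the saddle point and the minima on both sides as optimised at B3LYP-D3(BJ)/def2-SVP, comes to 13.6 kcal/mol at B3LYP-D3(BJ)/def2-SVP, 21.5 kcal/mol at ωB97X-D/6-311+G(d,p), 18.9 kcal/mol at ωB97X-D/def2-SVP, 24.6 kcal/mol at ωB97X-D/def2-TZVP and 21.1 kcal/mol at ωB97M-V/def2-TZVP. The blind forecast of 26.0 kcal/mol for the barrier in electronic energy above the separated molecules at ωB97M-V/def2-TZVP//B3LYP-D3(BJ)/def2-SVP in the gas phase was 4.9 kcal/mol too high.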